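Start with the groups you can read off the drawing: `C[C:6](=[CH2:2])[C:4](Cl)=[CH2:1].FC(F)C[CH:8]=[O:9]>>C[C:6]1=[C:4](Cl)[CH2:1][O:9][C@H:8](CC(F)F)[CH2:2]1`. Chlorine sits on C4 and a methyl group on C6, and these two carbons are joined to each other. C1 and C2 are bare methylene ends, with C1 on C4 and C2 on C6. In the second molecule, C8 is the aldehyde carbon, double-bonded to O9, and it carries a methylene group and then a difluoromethyl group.

The step drawn here, read from left to right, is a hetero-Diels-Alder reaction of a diene with a heterodienophile.

Which bonds have to change? C2-C8 and C1-O9 are the two bonds that form. C6-C4 rises to a double bond. C2-C6, C4-C1 and C8-O9 each drop to a single bond. The product carries a six-membered ring. The transition state is exo, with a ring of six reacting atoms.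

What would you expect from the structures alone? The forecaster reasoned that chlorine and methyl would raise the electron density of the diene somewhat. It reasoned that the difluoromethyl group would make C8 a better acceptor. The forecaster thought that an uncatalysed aldehyde carbonyl would be a weaker partner than an activated alkene. It expected the cisoid shape of the diene to cost a little. The forecaster reasoned that the step would trade pi bonds including the strong carbonyl pi bond for new sigma bonds, a new carbon-carbon pi bond and a ring. It expected an exothermic reaction that would release less energy than an all-carbon cycloaddition.

Now to the calculation. The setting, unless another is named: electronic energy, ωB97M-V/def2-TZVP//B3LYP-D3(BJ)/def2-SVP, the gas phase, with a barrier measured from the separated molecules.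

How high is the saddle point? The calculation gives a barrier of 26.9 kcal/mol at ωB97M-V/def2-TZVP//B3LYP-D3(BJ)/def2-SVP in the gas phase, in electronic energy, above the separated molecules. The blind forecast of 27.0 kcal/mol for the barrier in electronic energy above the separated molecules at ωB97M-V/def2-TZVP//B3LYP-D3(BJ)/def2-SVP in the gas phase was 0.1 kcal/mol too high, which counts as a hit.

Is that the only number you can call the barrier? Take the next kind of energy and you have a barrier of 28.6 kcal/mol at ωB97M-V/def2-TZVP//B3LYP-D3(BJ)/def2-SVP in the gas phase, in electronic energy with zero-point energy, above the separated molecules. Going from electronic energy to electronic energy with zero-point energy at B3LYP-D3(BJ)/def2-SVP in the gas phase raises the barrier, counted from the separated molecules, by 1.7 kcal/mol. Next in line comes a barrier of 27.9 kcal/mol at ωB97M-V/def2-TZVP//B3LYP-D3(BJ)/def2-SVP in the gas phase, in enthalpy, above the separated molecules. Going from electronic energy to enthalpy at B3LYP-D3(BJ)/def2-SVP in the gas phase moves the barrier, counted from the separated molecules, by 1.0 kcal/mol: the two values count as about the same.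

Then comes the free energy. Going from electronic energy to free energy (harmonic, 1 atm) at B3LYP-D3(BJ)/def2-SVP in the gas phase raises the barrier, counted from the separated molecules, by 14.6 kcal/mol. That brings you to a barrier of 41.5 kcal/mol at ωB97M-V/def2-TZVP//B3LYP-D3(BJ)/def2-SVP in the gas phase, in free energy (harmonic, 1 atm), above the separated molecules. Change the treatment of the low modes and you arrive at a barrier of 42.4 kcal/mol at ωB97M-V/def2-TZVP//B3LYP-D3(BJ)/def2-SVP in the gas phase, in free energy (low modes after Grimme, 1 atm), above the separated molecules.

What is a standard state? For dissolved species it is the reference concentration to which every free energy is referred. On that footing you read a barrier of 39.6 kcal/mol at ωB97M-V/def2-TZVP//B3LYP-D3(BJ)/def2-SVP in the gas phase, in free energy (harmonic, 1 M), above the separated molecules. The other treatment of the low modes gives a barrier of 40.5 kcal/mol at ωB97M-V/def2-TZVP//B3LYP-D3(BJ)/def2-SVP in the gas phase, in free energy (low modes after Grimme, 1 M), above the separated molecules.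

Where does the step lead? The step shows a reaction energy of -29.2 kcal/mol at ωB97M-V/def2-TZVP//B3LYP-D3(BJ)/def2-SVP in the gas phase, in electronic energy, between the minima at the two ends of the path. You also get a reaction energy of -29.0 kcal/mol at B3LYP-D3(BJ)/def2-SVP in the gas phase, in electronic energy, between the minima at the two ends of the path. You also find a reaction energy of -32.5 kcal/mol at ωB97M-V/def2-TZVP//B3LYP-D3(BJ)/def2-SVP in the gas phase, in electronic energy, between the separate, relaxed molecules of the two sides. The blind forecast of -14.0 kcal/mol for the reaction energy in electronic energy between the separate, relaxed molecules of the two sides at ωB97M-V/def2-TZVP//B3LYP-D3(BJ)/def2-SVP in the gas phase was 18.5 kcal/mol too high.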